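Which bonds have to be made and which broken in `C=C/[CH:1]=[N+:7](/C)[O-:5].CO/[CH:2]=[CH:3]/C>>C=C[C@@H:1]1[N:7](C)[O:5][C@@H:3](C)[C@@H:2]1OC`? Two bonds form: C1-C2 is one new bond, O5-C3 the other. In the drawing nothing is cut in two, but C1-N7 drops to a single bond and C2-C3 drops to a single bond. C1 carries the ethenyl group, C2 the methoxy group, and C3 and N7 each carry a methyl group. The drawn product closes a five-membered ring of C1, C2, C3, O5 and N7. The step drawn here, read from left to right, is a 1,3-dipolar cycloaddition of a nitrone to an alkene.

What has to be known before any energy can be read at all? First, which structures it belongs to. The saddle point and the minima on both sides were optimised at B3LYP-D3(BJ)/def2-SVP, and every other level named below is a single point on those geometries. At the saddle point the reacting atoms form a ring of five atoms, and the shape is endo, with methyl as the reference group.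

Two questions stay open. How high is the barrier, and how far does its value differ from level to level? Unless something else is named, barriers are counted from the separated molecules and given in electronic energy, in the gas phase, at B3LYP-D3(BJ)/def2-SVP. For the starting level the calculation finds a barrier that comes to 19.5 kcal/mol above the separated molecules, in electronic energy at B3LYP-D3(BJ)/def2-SVP in the gas phase. And what separates the two sides of the step? Between them stands a -19.1 kcal/mol reaction energy between the separate, relaxed molecules of the two sides, in electronic energy at B3LYP-D3(BJ)/def2-SVP in the gas phase.

A careful reader asks for a second opinion on the same structures. Take another functional on the same basis set: what does PBE0-D3(BJ)/def2-SVP report? On those geometries the result is a barrier that comes to 18.7 kcal/mol above the separated molecules, in electronic energy at PBE0-D3(BJ)/def2-SVP//B3LYP-D3(BJ)/def2-SVP in the gas phase. Across the step it has a -25.6 kcal/mol reaction energy between the separate, relaxed molecules of the two sides, in electronic energy at PBE0-D3(BJ)/def2-SVP//B3LYP-D3(BJ)/def2-SVP in the gas phase. What is the shift against the geometry's own level? Going from B3LYP-D3(BJ)/def2-SVP to PBE0-D3(BJ)/def2-SVP//B3LYP-D3(BJ)/def2-SVP, in electronic energy in the gas phase, moves the barrier, counted from the separated molecules, by 0.8 kcal/mol: the two values count as about the same.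

Now hold that functional and change the basis set: what stands at PBE0-D3(BJ)/def2-TZVP? The calculation arrives at a barrier that comes to 24.0 kcal/mol above the separated molecules, in electronic energy at PBE0-D3(BJ)/def2-TZVP//B3LYP-D3(BJ)/def2-SVP in the gas phase. Across the step comes a -20.9 kcal/mol reaction energy between the separate, relaxed molecules of the two sides, in electronic energy at PBE0-D3(BJ)/def2-TZVP//B3LYP-D3(BJ)/def2-SVP in the gas phase. And the shift? Going from B3LYP-D3(BJ)/def2-SVP to PBE0-D3(BJ)/def2-TZVP//B3LYP-D3(BJ)/def2-SVP, in electronic energy in the gas phase, raises the barrier, counted from the separated molecules, by 4.5 kcal/mol.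

A third functional remains to be asked, on that basis set: what does ωB97X-D/def2-TZVP bring? On the same geometries it yields a barrier that comes to 27.6 kcal/mol above the separated molecules, in electronic energy at ωB97X-D/def2-TZVP//B3LYP-D3(BJ)/def2-SVP in the gas phase. Across the step it yields a -21.0 kcal/mol reaction energy between the separate, relaxed molecules of the two sides, in electronic energy at ωB97X-D/def2-TZVP//B3LYP-D3(BJ)/def2-SVP in the gas phase. One last check against the starting level is still owed. Going from B3LYP-D3(BJ)/def2-SVP to ωB97X-D/def2-TZVP//B3LYP-D3(BJ)/def2-SVP, in electronic energy in the gas phase, raises the barrier, counted from the separated molecules, by 8.1 kcal/mol.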